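`CC(C)[C:8]#[N+:1][O-:9].C[C:3](F)=[CH2:7]`

Five atoms, C8, N1, O9, C3 and C7, make up the ring in which the bonds change, and the reaction as drawn brings them into one molecule: `CC(C)[C:8]#[N+:1][O-:9].C[C:3](F)=[CH2:7]>>CC(C)[C:8]1=[N:1][O:9][C@@:3](C)(F)[CH2:7]1`.

The step drawn here, read from left to right, is a 1,3-dipolar cycloaddition of a nitrile oxide to an alkene.

What are the two molecules on the left? One is `CC(C)[C:8]#[N+:1][O-:9]`, with an isopropyl group on C8. Its C8 is triple-bonded to N1, which has a positive formal charge, and O9 at the end of the chain has a negative one. The other is `[CH2:7]=[C:3](C)F`, in which C3 carries a fluorine atom and a methyl group, and a double bond joins C3 to C7, a methylene end.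

What stands on the right? It is one molecule, `CC(C)[C:8]1=[N:1][O:9][C@@:3](C)(F)[CH2:7]1`, with a five-membered ring in which a nitrogen and an oxygen are neighbours. The formal charges of N1 and O9 are absent from it.

Which bonds are new? Two bonds form. C8-C7 joins the carbon of the nitrile oxide to the methylene end of the alkene, and O9-C3 joins the oxygen to the carbon that bears fluorine.

Which bonds are gone? No link between two atoms vanishes from the drawing. C8-N1 drops to a double bond, and C7-C3 drops to a single bond.

What does the drawing show at C3 on the right? This ring carbon is a stereocentre, drawn in one configuration.

In this class two molecules become one; everything here is at B3LYP-D3(BJ)/def2-SVP in the gas phase, the geometries and harmonic frequencies too; both reaction energies are taken between the separate, relaxed molecules of the two sides, the reactant side's energy being taken off the product side's; free energies are for ideal gases at 298.15 K, each species at 1 atm.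

In electronic energy the reaction energy is -50.4 kcal/mol, in free energy -32.9 kcal/mol: this step's correction comes to +17.5 kcal/mol.

Two molecules end as one, so free motion has turned into vibration: the entropy term alone comes to +15.1 kcal/mol; the remaining +2.4 kcal/mol of the correction comes from zero-point energy and thermal enthalpy.

Leaving the class aside and counting all 22,021 computed steps in which two molecules become one, none larger than 28 non-hydrogen atoms, the median correction is +18.1 kcal/mol, four in five from +16.1 kcal/mol to +19.7 kcal/mol; for a similar step of a class not counted here: add 18.1 kcal/mol to its electronic reaction energy; margin 2.0 kcal/mol. The margin is too narrow for some kinds of joining, though, whose correction is only about 15 kcal/mol.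

For the 1,539 steps counted in this class alone the correction has a median of +17.3 kcal/mol and spans +15.4 kcal/mol to +18.5 kcal/mol in four cases of five; the step told here stands inside that range.

To estimate the reaction energy in free energy of a further step of this class, add 17.3 kcal/mol to its electronic reaction energy and allow 1.9 kcal/mol (how far that range reaches from its median); such a margin covers the correction alone and says nothing of how accurate either reaction energy is.

Worked on this step, the rule by the count of molecules gives -32.3 kcal/mol; computed: -32.9 kcal/mol; 0.6 kcal/mol apart, inside the count's margin of 2.0 kcal/mol.

By the class's rule the estimate is -50.4 kcal/mol plus 17.3 kcal/mol, or -33.1 kcal/mol: a gap of 0.2 kcal/mol to the computed -32.9 kcal/mol, inside that rule's margin of 1.9 kcal/mol; here the class's rule comes nearer.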